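How high is the barrier when this nickel alkyl passes a hydrogen to the metal? The drawing comes first.

`[Ni:6](<-[C:2]1N(c2c(C)cc(cc2C)C)C=CN1c1c(cc(C)cc1C)C)([Br:3])[CH2:5][CH2:1]c1c(Br)n(c(c1)/C=C/C(c1c(O)ccc(O)c1)=O)C>>[NiH:6]<-1([Br:3])(<-[CH2:5]=[CH:1]1c1c(Br)n(C)c(c1)/C=C/C(c1cc(O)ccc1O)=O)<-[C:2]1N(C=CN1c1c(cc(cc1C)C)C)c1c(C)cc(C)cc1C`

As drawn, the step is a beta-hydride elimination at nickel. At the start Ni6 carries a dimesityl imidazolylidene carbene and bromide. The third group on Ni6 is an alkyl, bonded through C5, and its neighbour C1 carries a methylated pyrrole ring with a bromine on it. The origin of both energies and geometries is a neural network potential named OrbMol v2. As drawn, Ni6-H1 forms while C1-H1 breaks; C1 joins Ni6 as part of the bound alkene. The drawing omits it, but at the start H1 and C1 are already held by Ni6, an agostic contact. At the start C5 stands across Ni6 from C2, at the end the former H1 from Br3, and no rearranged form was calculated.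

The forecaster was given the drawing, the kind of step, the method and a note on the starting form, but no number. The forecaster reasoned that much of the approach had already been paid for, leaving H1 only to slide onto the metal while C5 and C1 became a side-on alkene. It took the strongly donating carbene to weaken the Ni6-C5 bond, and the weakly donating bromide to welcome a hydride. It judged that the mesityl wings shielded the metal without hindering this compact motion, and that the ring on C1 eased the breaking of C1-H1 by conjugating with the new double bond. The neutral metal, with bromide donating to it, seemed only moderately electrophilic, so the starting well did not look deep. Nickel hydride alkene products of this kind usually lay slightly uphill, it recalled, and the saddle ought to sit near them in energy and structure. It settled on a small barrier, with Ni6-H1 almost formed at the saddle, a little longer than a finished hydride bond.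

The calculation comes next. OrbMol v2 was fitted to ωB97M-V/def2-TZVPD; a small network trained at this level on like steps corrected its electronic energies. All three points were computed with paired spins, as a singlet. Gas-phase electronic energy is meant, measured from the starting form. The path holds a saddle point 2.3 kcal/mol above the start. The path started from a single initial conformer. End minus start is -0.6 kcal/mol, too little to call one the lower. In one direction, forward or back, the barrier is near the error of the method. The electronic energies contain no zero-point energy, and a hydrogen moves in this step. The earlier and later steps of the cycle were not computed. In the starting form C1-H1 comes to 1.21 Å, and in the starting form Ni6-C1 comes to 2.12 Å. In the starting form Ni6-H1 is 1.64 Å, at the top of the barrier 1.44 Å, in the final form 1.43 Å. No length is given for C1-H1 in the transition structure, where the method is less certain. At the top of the barrier C5-C1 measures 1.40 Å; it is 1.48 Å in the starting form and 1.36 Å in the final form. Ni6-C5 is 1.89 Å in the starting form and 2.00 Å at the top of the barrier. Ni6-C2 stands at 1.91 Å at the top of the barrier, against 1.96 Å in the starting form and 1.87 Å in the final form. Ni6-Br3 reads 2.40 Å at the top of the barrier, against 2.33 Å in the starting form and 2.44 Å in the final form.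

On the barrier the forecaster said 7.0 kcal/mol, which is 4.7 kcal/mol too high. On Ni6-H1 at the saddle point the forecaster said 1.50 Å, which is 0.06 Å too long.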